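`C=[C:3]([N:4]=[C:7](C)C)[O:1]C`

The bonds that change lie in a ring of four atoms: O1, C3, N4 and C7. In the reactant `C=[C:3]([N:4]=[C:7](C)C)[O:1]C` the methoxy oxygen O1 is bonded to C3, which also carries a terminal methylene group through a double bond and is singly bonded to N4. N4 in turn is doubly bonded to C7, the carbon that bears two methyl groups. In the product `C=[C:3]=[N:4][C:7](C)(C)[O:1]C` the methoxy group stands on C7, and C3 is now the middle carbon of a cumulated chain that runs from the methylene group to N4. Reading one drawing against the other gives the list of changes. C7-O1 forms. C3-O1 breaks. C7-N4 drops to a single bond. C3-N4 rises to a double bond. The whole reaction `C=[C:3]([N:4]=[C:7](C)C)[O:1]C>>C=[C:3]=[N:4][C:7](C)(C)[O:1]C` is thus the shift of a methoxy group from one neighbour of nitrogen to the other, and O1 closes the ring at the transition state by holding on to both carbons.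

Three questions are open. How high does the energy stand along this shift? Where on the path does the transition state lie? Do the bonds change in one go or in separate stages?

Two conventions are needed for the walk along the path. For the energies, the level is B3LYP-D3(BJ)/def2-SVP in the gas phase and the energies are given in electronic energy, unless something else is named; a barrier is counted from the minimum at the reactant end of the path. For the bonds, the bond orders are of Wiberg's kind, in the IAO basis and the charges are IAO charges.

The place to look at the reactant end is the pair of distances from O1 to its two carbon partners. In the calculation, 2% into the stretch of the path in which the bonds change, the electronic energy at B3LYP-D3(BJ)/def2-SVP in the gas phase stands at 34.7 kcal/mol above the minimum at the reactant end of the path; C7-O1 is 2.31 Å long (bond order 0.04), C3-O1 is 1.41 Å long (0.96).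

The next thing to look at is the top of the profile, where O1 is held between C3 and C7. Here 59% into that stretch the energy stands at 57.0 kcal/mol; C7-O1 is 1.71 Å long (bond order 0.59), C3-O1 is 1.63 Å long (0.64). As for its position, the transition state comes at 59% of the stretch of the path in which the bonds change, and judged by how far the bond changes have come, the transition state is central. The progress of the two oxygen bonds is marked by their midpoints: C7-O1 is half changed at 52% of the stretch of the path in which the bonds change, and C3-O1 is half changed at 65% of that stretch. On the question of stages, along the path the bonds change in one stage.

Beyond the top, the same two distances are the ones to follow toward the product end, where O1 is to belong to C7. The computed path shows that 98% into the stretch of the path in which the bonds change, the electronic energy at B3LYP-D3(BJ)/def2-SVP in the gas phase stands at 32.3 kcal/mol above the minimum at the reactant end of the path; C7-O1 is 1.47 Å long (bond order 0.89), C3-O1 is 2.14 Å long (0.06).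

What remains is the height of the shift as a single figure. The path itself has a barrier in electronic energy above the minimum at the reactant end of the path at B3LYP-D3(BJ)/def2-SVP in the gas phase that comes to 57.0 kcal/mol. A single-point energy on the same geometries yields a barrier in electronic energy above the minimum at the reactant end of the path at ωB97M-V/def2-TZVP//B3LYP-D3(BJ)/def2-SVP in the gas phase that comes to 55.4 kcal/mol.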